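On seeing the structures, the forecaster thought of a four-centre addition of dihydrogen across a single carbon-oxygen bond, with no catalyst at hand. The drawn species are `[H][H]` and `[H]/N=C1\C[C:9](=O)[O:3]1`, the latter a four-membered ring in which the ring oxygen O3 is joined to the acyl carbon C9. The product is the open chain `[H]/N=C(/[OH:3])C[CH:9]=O`. Four bonds change. C9-Ha forms and O3-Hb forms, while Hb-Ha breaks and C9-O3 breaks, which opens the ring.

The forecaster reasoned that nothing in the molecule could pass on a proton or accept a hydride in separate stages. It reasoned that the four reacting atoms would therefore have to meet in one cyclic arrangement. The forecaster argued that such an addition should be costly, because the bond of the hydrogen molecule was thought to be strong and nonpolar, and that its overlap with a polar carbon-oxygen bond would be poor. Two features were expected to take something off this cost. The forecaster judged that the small ring would leave C9-O3 already weakened, and that this bond should lengthen at the outset of the path. It reasoned further that the imine next to O3 could let the oxygen carry developing negative charge, and that C9 might accept the hydridic end of the hydrogen molecule. Even with these two reliefs, the forecaster expected the barrier to stay in the range it associated with metal-free additions of hydrogen. For the geometry, the forecaster pictured a ring bond stretched beyond its normal length, and it expected Hb to be in transit toward O3 with the new bond still somewhat long. With the breaking bond advanced and the forming bonds incomplete, the forecaster concluded that the transition state should lie midway between reactant and product.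

Before the calculated values, the two molecules need their names: partner A is `[H][H]`, which bears Hb and Ha, and partner B is `[H]/N=C1\C[C:9](=O)[O:3]1`, which bears O3 and C9. In the optimised structures the ring bond is the natural place to start. The calculation has C9-O3 at 1.39 Å at the reactant end of the path, and at the saddle point it finds C9-O3 at 2.00 Å at the transition state. For this length, the forecast of 1.98 Å for C9-O3 came out 0.02 Å too short, which counts as a hit. The hydrogen on its way to the oxygen comes next. The saddle point shows O3-Hb at 1.45 Å, to be set beside O3-Hb at 0.98 Å at the product end of the path. The blind forecast of 1.18 Å for O3-Hb at the transition state came out 0.27 Å too short. The remaining two distances complete the ring of four reacting atoms: the computed geometry has C9-Ha at 1.66 Å and Hb-Ha at 0.91 Å.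

How far each bond has come is a matter of bond orders, and a convention is needed; bond orders are Wiberg bond orders in the IAO basis and charges are IAO charges, at B3LYP-D3(BJ)/def2-SVP. By that count, C9-O3 has made 68% of its change in bond order at the transition state, and Hb-Ha has made 48% of its change in bond order. For the two new bonds, C9-Ha has made 28% of its change in bond order, and O3-Hb has made 28% of its change in bond order. Over all four, on average the four forming and breaking bonds stand at 43% of their change in bond order. As to where the saddle point lies on the path, the blind forecast that the transition state would be central holds: the saddle point is central.

There remains the height of the barrier, and the question of which molecule pays for it. The convention for energies is this: unless something else is named, an energy here is an electronic energy at ωB97M-V/def2-TZVP on geometries from B3LYP-D3(BJ)/def2-SVP in the gas phase, and a barrier is counted from the separated molecules. A split of the energy into the cost of deforming each molecule and their mutual interaction is available at the level of the geometries, where the 6.6 kcal/mol of electronic energy to distort partner A, the 39.0 kcal/mol of electronic energy to distort partner B and the electronic interaction energy of 6.6 kcal/mol between them add up to the barrier of 52.2 kcal/mol in electronic energy above the separated molecules at B3LYP-D3(BJ)/def2-SVP in the gas phase. Between the two molecules, the electronic distortion energy of partner B at B3LYP-D3(BJ)/def2-SVP in the gas phase, 39.0 kcal/mol, is larger than that of partner A, 6.6 kcal/mol. With the energy refined on the same geometry, the calculation arrives at a barrier in electronic energy above the separated molecules at ωB97M-V/def2-TZVP//B3LYP-D3(BJ)/def2-SVP in the gas phase that comes to 57.4 kcal/mol. Against that value, the blind forecast of 68.0 kcal/mol for the barrier in electronic energy above the separated molecules at ωB97M-V/def2-TZVP//B3LYP-D3(BJ)/def2-SVP in the gas phase came out 10.6 kcal/mol too high.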